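Which bonds have to be made and broken in `C[C:2](C)=[CH:6]O.C=[CH:8][NH2:1]>>C=[CH:8][C:2](C)(C)[C@@H:6](O)[NH2:1]`, and how far apart do two kinds of calculation put its barrier?

In this step, as in every member of its class, a carbon-carbon bond forms, a carbon-nitrogen bond forms, a carbon-nitrogen bond breaks and a carbon-carbon double bond becomes a single bond; the members are steps that start from two molecules, all from a public data set and recomputed here. The sorting looks at the changing bonds and at which of them share an atom, at nothing beyond in the molecules; the members hold up to 10 non-hydrogen atoms.

By label, C2-C8 and C6-N1 are the new bonds, N1-C8 breaks, and C2-C6 drops to a single bond. One molecule is an enol: C2 carries two methyl groups and is double-bonded to C6, and C6 carries a hydroxyl group and one hydrogen. The other is vinylamine: C8 carries the amino nitrogen N1 and one hydrogen and is double-bonded to a methylene end. N1 and C8 are neighbours in the vinylamine, and each gets a new partner at one end of the enol's double bond: N1 at the oxygen-bearing end, C8 at the end with the two methyl groups. At the transition state the reacting atoms C2, C6, N1 and C8 form a ring of four atoms. New in the product are a quaternary carbon, C2, bearing two methyl groups, C6 and the vinyl group that C8 belongs to, and a stereocentre, C6, bearing hydroxyl, amino, one hydrogen and C2.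

Barriers from the separated molecules, in electronic energy, in the gas phase, on geometries optimised at B3LYP-D3(BJ)/def2-SVP. Between B3LYP/def2-SVP and B3LYP-D3(BJ)/def2-SVP this step's barrier moves by -7.0 kcal/mol: from 63.4 kcal/mol to 56.4 kcal/mol. Among the 217 steps of its class computed alike the median move is -7.1 kcal/mol; between -9.3 kcal/mol and -5.9 kcal/mol lie eight of ten: this step lies inside that span. In eight of ten or more of these steps the class's median, added to the barrier at B3LYP/def2-SVP, gave the barrier at B3LYP-D3(BJ)/def2-SVP to within 2.2 kcal/mol: on a next step of the class computed alike allow for that much. If nothing is added, this step's barrier at B3LYP/def2-SVP is 7.0 kcal/mol off the one at B3LYP-D3(BJ)/def2-SVP; adding the median gives 56.3 kcal/mol and leaves 0.1 kcal/mol: within the allowance. This step belongs to the 217 steps counted.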